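Note to self, groups at the reacting atoms read straight off the drawing: `COC(=O)C[C:7](COC/[CH:2]=[CH:4]/[CH:3]=[CH2:8])=[CH2:1]>>COC(=O)C[C@@:7]12COC[C@@H:2]1[CH:4]=[CH:3][CH2:8][CH2:1]2`.

The step drawn here, read from left to right, is an intramolecular Diels-Alder reaction.

On the left stands one open chain, an ether with a methyl ester at one end. C7 is an alkene carbon whose partner is the methylene C1, and C7 carries two arms: a methylene leading to the ester group, and a methylene leading through the ether oxygen and one further methylene to C2. The diene runs C2, C4, C3, C8, with its double bonds at C2-C4 and C3-C8. C2, C4 and C3 each hold one hydrogen, and C8 is a methylene end. On the right stands a fused bicycle: an all-carbon six-membered ring through C7, C2, C4, C3, C8 and C1, and a five-membered ring through C7, a methylene, the oxygen, a methylene and C2. The two rings share C2-C7. Two bonds form, C8-C1 and C2-C7. C1-C7, C2-C4 and C3-C8 each drop to a single bond, and C3-C4 rises to a double bond. In the product C7 has four carbon neighbours, the ester arm among them, while C2 has three carbons and one hydrogen.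

By reaction energy is meant the difference between the reactant and the product, each at its lowest located minimum; electronic energies in the gas phase are used throughout; both levels are run on one set of geometries, from B3LYP-D3(BJ)/def2-SVP.

For this step the calculation gives a reaction energy of -33.8 kcal/mol at B3LYP-D3(BJ)/def2-SVP and of -37.8 kcal/mol at ωB97M-V/def2-TZVP: a shift of -4.0 kcal/mol.

For this class (360 counted steps), the shift has its median at -3.7 kcal/mol; -4.9 kcal/mol to -2.0 kcal/mol holds eight of ten; this step, one of those counted, lies inside that span.

For a further step in this class, its reaction energy at B3LYP-D3(BJ)/def2-SVP less 3.7 kcal/mol stands for the one at ωB97M-V/def2-TZVP, usually to within 1.7 kcal/mol (how far the span above reaches from its median); the margin tells how well the one level can stand in for the other in this class, not how accurate either is.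

Worked on this step, -33.8 kcal/mol less 3.7 kcal/mol makes -37.5 kcal/mol; the value computed at ωB97M-V/def2-TZVP is -37.8 kcal/mol, a gap of 0.3 kcal/mol, inside the margin.

How often such an estimate holds was counted on some computed cases of the class; for further cases it may hold less often.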